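At the reactant end of the path stand two separate molecules, and the whole step as drawn, with labels on the reacting atoms, is `N#CC[C:5]#[N+:7][S-:8].C1C[C:1](=[O:4])C1>>N#CC[C:5]1=[N:7][S:8][O:4][C:1]12CCC2`. In the sulfur-bearing partner, `N#CC[C:5]#[N+:7][S-:8]`, C5 is joined to N7 by a triple bond, and N7 is joined to S8. N7 carries a formal positive charge and S8 a formal negative charge, so the molecule as a whole is neutral. C5 also bears a methylene group, and that methylene group carries a cyano group. The other partner, `C1C[C:1](=[O:4])C1`, is a four-membered ring of carbon atoms. One ring member, C1, is double-bonded to O4 and joined to two methylene groups of the ring; a third methylene group lies between those two.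

As drawn, from left to right, this step is a 1,3-dipolar cycloaddition of a nitrile sulfide to a carbonyl group. This way round is one of two ways in which these two partners could add; calculation alone does not settle which way such partners take in an experiment.

Two bonds form between the partners: C5-C1 joins carbon to carbon, and S8-O4 joins sulfur to oxygen. C1-O4 drops to a single bond. C5-N7 stands as a triple bond on the left of the drawing and as a double bond on the right. The drawn product, `N#CC[C:5]1=[N:7][S:8][O:4][C:1]12CCC2`, holds a five-membered ring that shares one carbon atom with the four-membered ring. Its new ring runs through C5, N7, S8, O4 and C1 and back to C5, and C1 is the atom common to both rings. C1 carries four single bonds in this structure, to O4, to C5 and to two ring methylene groups. N7 and S8 bear no formal charge there. The cyano group and the four-membered ring are drawn alike on both sides.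

Unless something else is named, an energy here is an electronic energy at B3LYP-D3(BJ)/def2-SVP in the gas phase and a barrier is counted from the complex of the two partners. Bond orders are Wiberg bond orders in the IAO basis.

How far apart do C5 and C1 stand, and S8 and O4, and at what energy? Once 2% of the stretch of the path in which the bonds change lies behind, the electronic energy at B3LYP-D3(BJ)/def2-SVP in the gas phase has come to 16.6 kcal/mol above the complex of the two partners; C5-C1 measures 2.57 Å (bond order 0.06), S8-O4 measures 2.75 Å (0.04).

Where on this stretch does the transition state lie? The transition state lies at 41% of the stretch of the path in which the bonds change. How high does it stand? The calculation finds a 26.6 kcal/mol barrier at B3LYP-D3(BJ)/def2-SVP in the gas phase, in electronic energy, above the complex of the two partners. Beside it stands a 29.6 kcal/mol barrier at ωB97M-V/def2-TZVP//B3LYP-D3(BJ)/def2-SVP in the gas phase, in electronic energy, above the complex of the two partners.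

How far have the bond changes come at this saddle point? Judged by how far the bond changes have come at the transition state, 35% on average (under 40% early, over 60% late), the transition state is early; the per cent of the stretch says where it lies on the way, which is another measure. Along the path the bonds change in one stage.

The same two pairs of atoms, C5 with C1 and S8 with O4, are the ones to inspect once more. Once 73% of the stretch of the path in which the bonds change lies behind, the electronic energy at B3LYP-D3(BJ)/def2-SVP in the gas phase has come to 14.5 kcal/mol above the complex of the two partners; C5-C1 measures 1.59 Å (bond order 0.88), S8-O4 measures 2.24 Å (0.59).

The path goes on beyond the point at 73% of that stretch: the energy there is still 21.1 kcal/mol above the minimum at the product end of the path. The step comes out with a -6.6 kcal/mol reaction energy at B3LYP-D3(BJ)/def2-SVP in the gas phase, in electronic energy, between the minima at the two ends of the path. This step's reaction energy is better taken from ωB97M-V/def2-TZVP, which on the same geometries gives -19.4 kcal/mol.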